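`COC(=O)[C:3]1=[C:2](c2cc(F)cc(F)c2)[N:8](C)[C:10](=[O:6])[C:1]1=[O:7]>>COC(=O)[C:3](/[C:2](c1cc(F)cc(F)c1)=[N:8]/C)=[C:1]=[O:7].[C-:10]#[O+:6]`

`COC(=O)[C:3]1=[C:2](C(F)(F)F)[N:8](C)[C:10](=[O:6])[C:1]1=O>>COC(=O)[C:3](/[C:2](C(F)(F)F)=[N:8]/C)=[C:1]=O.[C-:10]#[O+:6]`

Each of the two reactions drawn here, read from left to right, is a loss of carbon monoxide from a pyrrole-2,3-dione to an imidoylketene.

In the 3,5-difluorophenyl member and the trifluoromethyl member alike, the starting molecule is a five-membered ring built from C1, C2, C3, N8 and C10. N8 carries a methyl group, C3 carries a methyl ester, and C1 and C10 are two ring carbonyl carbons bonded to each other, with O6 on C10. C3 and C2 are joined by the one carbon-carbon double bond of the ring. The same two bonds break in both reactions: N8-C10 and C10-C1. No new bond forms between atoms that were apart. C10 leaves the ring with O6 and comes off as carbon monoxide, with C10-O6 rising to a triple bond. What remains opens into a chain: N8-C2 rises to a double bond, C3-C2 drops to a single bond, and C1-C3 rises to a double bond. C1 keeps its oxygen, and that end of the chain is the ketene, with C3 as its inner carbon still bearing the ester. The other end is an imine, with N8 and its methyl group doubly bonded to C2. The one change sits on C2. The 3,5-difluorophenyl member has a benzene ring there, bonded through one ring carbon and carrying two fluorines; the trifluoromethyl member has a carbon bearing three fluorines. C2 is an end of neither breaking bond: it stands next to N8, which loses its bond to C10. The group stays on C2 and ends up on the imine carbon of the product.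

No structure is optimised anew for the other kind of energy: geometries and harmonic frequencies are those of B3LYP-D3(BJ)/def2-SVP; the level B3LYP-D3(BJ)/def2-SVP and the gas phase apply to every barrier here; at 1.0 kcal/mol or less a gap counts as too close to call; the zero of both barriers is the reactant at its lowest located minimum; to get the zero-point-corrected energy, the harmonic vibrations' zero-point energy is added to the electronic energy.

In electronic energy, the 3,5-difluorophenyl member has a barrier of 44.7 kcal/mol and the trifluoromethyl member one of 43.3 kcal/mol, a gap of 1.4 kcal/mol with the trifluoromethyl member as the lower.

In the zero-point-corrected energy the calculation gives 41.4 kcal/mol for the 3,5-difluorophenyl member and 40.1 kcal/mol for the trifluoromethyl member, a gap of 1.3 kcal/mol with the trifluoromethyl member as the lower.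

The barriers move by -3.3 kcal/mol for the 3,5-difluorophenyl member and by -3.2 kcal/mol for the trifluoromethyl member between electronic energy and the zero-point-corrected energy; the gap between the two, counted as the trifluoromethyl member's barrier less the 3,5-difluorophenyl member's, changes from -1.4 kcal/mol to -1.3 kcal/mol, by 0.1 kcal/mol.

Taking the counted pairs of the class together, 202 pairs of 139 reactions, 3.4 kcal/mol is the median size of a barrier's move and 0.1 kcal/mol that of a gap's; eight of ten gaps move by 0.2 kcal/mol or less; of the 139 pairs whose gap is called in electronic energy, the order in the zero-point-corrected energy is the same in 138, the reverse in none and too close to call in 1; the count takes in this pair too.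

As for a further pair of this class, the gap in the zero-point-corrected energy is usually found within 0.2 kcal/mol of the gap in electronic energy; the barriers themselves move at least twice as far: 3.4 kcal/mol in the median against 0.1 kcal/mol; none of these numbers says how accurate the harmonic treatment is.

This pair's gap moves by 0.1 kcal/mol, within the allowance of 0.2 kcal/mol; the trifluoromethyl member has the lower barrier in electronic energy and in the zero-point-corrected energy alike: the order holds.

How often such an estimate holds was counted on some computed cases of the class; for further cases it may hold less often.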